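`C[Si](C)(C)[C@@H:5]1[C:7](=O)[CH:8]=[C:4]1c1ccccn1`

A trimethylsilyl group on C5 and a pyridine ring on C4, joined through the carbon next to its nitrogen, are the substituents at the reacting atoms in `C[Si](C)(C)[C@@H:5]1[C:7](=O)[CH:8]=[C:4]1c1ccccn1>>C[Si](C)(C)/[CH:5]=[C:4](\c1ccccn1)[CH:8]=[C:7]=O`. As drawn, from left to right, this step is an electrocyclic ring opening of a cyclobutenone to a vinylketene. The four-membered ring of the reactant is all carbon and consists of C5, C7, C8 and C4. C5 is its one saturated atom and a stereocentre as drawn; it bears a hydrogen and the silicon of the trimethylsilyl group, and it is bonded to C7 and C4. C7 is the carbonyl carbon, with single bonds to C5 and C8 in the ring. C8 bears a hydrogen and is double-bonded to C4, and C4 carries the pyridine ring. The pyridine ring and the silicon group stay attached to their carbons throughout the drawn change. C7-C5 breaks, and the four-membered ring opens. C7-C8 rises to a double bond. C4-C5 rises to a double bond. C8-C4 drops to a single bond. The carbon-oxygen double bond at C7 stays as drawn. The product is an open chain with a ketene end: C7 now bears two double bonds, one to oxygen and one to C8. C5 is now an alkene carbon bearing the hydrogen and the silyl group, and the new double bond to C4 is drawn with the silyl group on the side of the pyridine ring.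

The geometries come from B3LYP-D3(BJ)/def2-SVP; the barriers, electronic energies in the gas phase, count from the reactant at its lowest located minimum. -0.5 kcal/mol: by so much this step's barrier moves from B3LYP/def2-SVP, 25.4 kcal/mol, to B3LYP-D3(BJ)/def2-SVP, 24.9 kcal/mol. Of its class 578 steps are computed alike: for them that move has a median of -0.5 kcal/mol, and eight of ten lie between -1.3 kcal/mol and +0.1 kcal/mol: this step lies inside that span. A small median move, -0.5 kcal/mol: on a next step of this class computed alike allow for 0.8 kcal/mol around the barrier at B3LYP/def2-SVP with the median added: so near the sum came to the barrier at B3LYP-D3(BJ)/def2-SVP in eight of ten or more of these steps. For this step the sum is 24.9 kcal/mol and the barrier at B3LYP-D3(BJ)/def2-SVP 24.9 kcal/mol: 0.0 kcal/mol apart, within the allowance.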